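`CC(C)(Br)[C:4]#[CH:1].C[BH:5]C>>CC(C)(Br)/[CH:4]=[CH:1]/[B:5](C)C`

`CC(C)(c1ccco1)[C:4]#[CH:1].C[BH:5]C>>CC(C)(c1ccco1)/[CH:4]=[CH:1]/[B:5](C)C`

The two reactions shown share their class: either one, taken from left to right as drawn, is a hydroboration of an alkyne by a free monomeric borane, boron and hydrogen adding to one side over four centres.

Same in both: two molecules on the left-hand side, one on the right-hand side, and an identical borane partner, boron B5 carrying two methyl groups and H5. The other partner is a terminal alkyne each time: C1 is the end carbon with its own hydrogen, triple-bonded to C4, and C4 is bonded to a carbon with no hydrogen, which bears two methyl groups and the varied group. The right-hand side is a single alkene. Two bonds form, C1-B5 and C4-H5, and one breaks, B5-H5. C1-C4 is drawn triple on the left and double on the right. B5, with its two methyl groups, now sits on C1, and the former H5 on C4.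

The one change between members: in the bromo member, that carbon carries a bromine atom; in the 2-furyl member, it carries a five-membered ring with one oxygen, attached through the ring carbon next to that oxygen. Note for later: this group is on neither C1, C4 nor B5. One carbon stands between it and C4, on the left-hand side and the right-hand side alike.

Lower means further towards the negative; at 1.0 kcal/mol or less apart, two reaction energies are too close to call; a reaction energy is, for both members, the difference between the separate, relaxed molecules of the two sides, left-hand side subtracted from right-hand side; the level B3LYP-D3(BJ)/def2-SVP and electronic energy are common to the four reaction energies; in the solvent model no structure is relaxed again: reactants and products stand as optimised in the gas phase.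

Taken in the gas phase, the reaction energy is -56.8 kcal/mol in the bromo member's case and -54.9 kcal/mol in the 2-furyl member's: the bromo member is lower in reaction energy by 1.9 kcal/mol.

In a conductor-like polarizable continuum model of acetonitrile, -55.1 kcal/mol is computed as the reaction energy of the bromo member, -53.6 kcal/mol as that of the 2-furyl member: a difference of 1.5 kcal/mol, and the bromo member lies lower.

Subtracting the bromo member's reaction energy from the 2-furyl member's gives the energy of a formal exchange: the 2-furyl member's reaction forwards, the bromo member's backwards.

As the medium changes, the bromo member's reaction energy shifts by +1.7 kcal/mol, the 2-furyl member's by +1.3 kcal/mol; the difference reads +1.9 kcal/mol in the gas phase and +1.5 kcal/mol in the conductor-like model of acetonitrile and so changes by 0.4 kcal/mol.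

In this class, where 90 pairs of 68 reactions are counted, 0.3 kcal/mol is the median size of a difference's change, 2.0 kcal/mol that of a reaction energy's shift; in eight pairs out of ten the change is 0.6 kcal/mol or less; a lower member can be named in the gas phase in 57 pairs: in the conductor-like model of acetonitrile the same member is lower in 54, the other in none, and the call is too close in 3; this pair is one of the pairs counted for the class.

For one more pair from the class, the difference in the gas phase is kept as the estimate in the conductor-like model of acetonitrile, with 0.6 kcal/mol either way covering eight cases out of ten; of the 57 ranked pairs the ranking survives in 54; single reaction energies are shifted at least twice as much, 2.0 kcal/mol against 0.3 kcal/mol in the median; whether the continuum model is right in itself, these counts do not say.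

Held against that rule, this pair's difference changes by 0.4 kcal/mol, within the rule's 0.6 kcal/mol; the bromo member stays the lower member, in the gas phase and in the conductor-like model of acetonitrile.

How often such an estimate holds was counted on some computed cases of the class; for further cases it may hold less often.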